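Start with what the forecaster could see, and what it could not. It had the two structures, the list of bonds that change, the level and the medium. It had no energy, no length and no charge from the calculation. You sit in the same seat for the next few minutes. Here is the drawing: `[BH3-:6][NH3+:7].CC(C)O[C@H](C)[CH:8]=[O:3]>>[BH2:6][NH2:7].CC(C)O[C@H](C)[CH2:8][OH:3]`. The step drawn here, read from left to right, is a transfer of two hydrogens from an amine borane to a carbonyl group. Partner A is `[BH3-:6][NH3+:7]`, which bears H6, N7, B6 and H7, and partner B is `CC(C)O[C@H](C)[CH:8]=[O:3]`, which bears O3 and C8.

What can you read off the drawing? In partner A, H6 sits on B6, H7 sits on N7, and B6 and N7 are joined to each other. In partner B, C8 carries a hydrogen, a double bond to O3 and the carbon that bears the methyl group and the isopropoxy group. On the right of the arrow, the former H6 stands on C8 and the former H7 stands on O3. So two bonds form, H6-C8 and H7-O3, and two break, B6-H6 and H7-N7. C8-O3 drops to a single bond, and the carbonyl group of partner B has become an alcohol.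

Now the forecaster's reasoning, in brief. It pictured a concerted passage in which H6 would cross to C8 while H7 would cross to O3. The forecaster reasoned that the hydride shift would be the harder part, and that the proton shift would ride along with it. The forecaster argued that the alkoxy group next to C8 should make C8 a somewhat better hydride acceptor. It expected the branching at that neighbouring carbon to add mild resistance. The forecaster concluded that these two influences should roughly offset, and that the barrier should resemble that of a simple aliphatic aldehyde with an amine borane. It guessed a figure for the barrier from that comparison. For the geometry, B6-H6 was expected to be stretched but still clearly bonded. H7-O3 should be the longer of the two, since the proton transfer was expected to lag. The forecaster concluded that the transition state should be central.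

Now open the calculation. A word on conventions comes first: the level is ωB97M-V/def2-TZVP//B3LYP-D3(BJ)/def2-SVP in the gas phase and the energies are given in electronic energy, unless something else is named; a barrier is counted from the complex of the two partners. How high is the climb? The calculation gives a barrier in electronic energy above the complex of the two partners at ωB97M-V/def2-TZVP//B3LYP-D3(BJ)/def2-SVP in the gas phase that comes to 13.4 kcal/mol. The blind forecast of 20.0 kcal/mol for the barrier in electronic energy above the complex of the two partners at ωB97M-V/def2-TZVP//B3LYP-D3(BJ)/def2-SVP in the gas phase was 6.6 kcal/mol too high. And the overall balance of the step? Here you get a reaction energy in electronic energy between the minima at the two ends of the path at ωB97M-V/def2-TZVP//B3LYP-D3(BJ)/def2-SVP in the gas phase that comes to -18.1 kcal/mol.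

What does the climb ask of each partner? The electronic distortion energy of partner A at B3LYP-D3(BJ)/def2-SVP in the gas phase, 18.1 kcal/mol, is larger than that of partner B, 13.3 kcal/mol. Against that cost stands an electronic interaction energy of -34.5 kcal/mol between the two distorted partners at the transition state at B3LYP-D3(BJ)/def2-SVP in the gas phase.

Next, the geometry. The new bond to O3 shows H7-O3 measuring 0.97 Å at the product end of the path and H7-O3 measuring 1.37 Å at the transition state. The forecast of 1.45 Å for H7-O3 was 0.08 Å too long, which counts as a hit. Move over to the boron side, where the calculation has B6-H6 measuring 1.23 Å at the reactant end of the path and B6-H6 measuring 1.35 Å at the transition state. The forecast of 1.40 Å for B6-H6 was 0.05 Å too long, which counts as a hit. The remaining two bonds show H7-N7 measuring 1.15 Å and H6-C8 measuring 1.42 Å.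

For the electrons you need two terms defined: by bond order is meant the Wiberg bond order in the IAO basis, by charge the IAO charge, at B3LYP-D3(BJ)/def2-SVP. Take a glance at the frontier orbitals of the separate partners: the gap from the HOMO of partner B to the LUMO of partner A at B3LYP-D3(BJ)/def2-SVP, 6.9 eV, is larger than the gap from the HOMO of partner A to the LUMO of partner B at B3LYP-D3(BJ)/def2-SVP, 6.4 eV. Now the charges. Partner A has given up 0.24 e of charge at the transition state, and partner B has taken up 0.24 e of charge at the transition state. You can follow this on two atoms. The carbonyl oxygen carries -0.39 e on O3 at the reactant end of the path and -0.54 e on O3 at the transition state. Boron carries -0.35 e on B6 at the reactant end of the path and -0.18 e on B6 at the transition state.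

How far has each bond come? On the path of H6, B6-H6 has made 44% of its change in bond order, and H6-C8 has made 42% of its change in bond order. On the path of H7, H7-N7 has made 28% of its change in bond order, and H7-O3 has made 28% of its change in bond order. What does that make of the saddle point? On average the four forming and breaking bonds stand at 36% of their change in bond order. The blind forecast that the transition state would be central does not hold: this is an early transition state.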